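`CC(=O)O/[CH:3]=[CH:9]/[CH:6]=[CH2:8].N#C[CH:4]=[CH2:7]`

Start with the ring, class: at the saddle point the reacting atoms C3, C9, C6, C8, C7 and C4 form a ring of six, and the arrangement is exo. You can read the rest straight off the drawn molecules. The diene `CC(=O)O/[CH:3]=[CH:9]/[CH:6]=[CH2:8]` carries an acetoxy group on C3. Its partner `N#C[CH:4]=[CH2:7]` carries a cyano group on C4. What has to happen to reach `CC(=O)O[C@@H:3]1[CH:9]=[CH:6][CH2:8][CH2:7][C@H:4]1C#N`? Two bonds form: C8-C7 is a new bond, and C3-C4 is a new bond. Inside the diene, C6-C9 rises to a double bond, while C8-C6 drops to a single bond and C9-C3 drops to a single bond. In the alkene, C7-C4 drops to a single bond. The product as drawn is a cyclohexene with the acetoxy and cyano groups on neighbouring carbons.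

Now the bookkeeping, which you need for every energy that comes: energies are given in electronic energy at B3LYP-D3(BJ)/def2-SVP in the gas phase, unless something else is named, and a barrier is counted from the separated molecules. The saddle point and the minima on both sides were optimised at that level, and each other level is a single point on those same geometries.

Here are the open questions. How high is the barrier of this step? And how does the number differ when you keep the geometries and change the level? Let us take the shifts one level at a time, beginning with the two that keep the basis set of the geometry.

What does the first change do? The answer is that in electronic energy in the gas phase, the change from B3LYP-D3(BJ)/def2-SVP to PBE0-D3(BJ)/def2-SVP//B3LYP-D3(BJ)/def2-SVP lowers the barrier, counted from the separated molecules, by 1.6 kcal/mol. For the next level with the same basis set, in electronic energy in the gas phase, the change from B3LYP-D3(BJ)/def2-SVP to ωB97X-D/def2-SVP//B3LYP-D3(BJ)/def2-SVP raises the barrier, counted from the separated molecules, by 4.1 kcal/mol.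

Then come the two levels with the other basis set. Here the calculation finds that in electronic energy in the gas phase, the change from B3LYP-D3(BJ)/def2-SVP to M06-2X/def2-TZVP//B3LYP-D3(BJ)/def2-SVP raises the barrier, counted from the separated molecules, by 5.7 kcal/mol. And for the remaining one, in electronic energy in the gas phase, the change from B3LYP-D3(BJ)/def2-SVP to ωB97M-V/def2-TZVP//B3LYP-D3(BJ)/def2-SVP raises the barrier, counted from the separated molecules, by 6.9 kcal/mol.

So what are the barriers themselves? Take them in the same order. At the geometry's own level you have a barrier in electronic energy above the separated molecules at B3LYP-D3(BJ)/def2-SVP in the gas phase that comes to 12.8 kcal/mol. The single points then give a barrier in electronic energy above the separated molecules at PBE0-D3(BJ)/def2-SVP//B3LYP-D3(BJ)/def2-SVP in the gas phase that comes to 11.1 kcal/mol. After it stands a barrier in electronic energy above the separated molecules at ωB97X-D/def2-SVP//B3LYP-D3(BJ)/def2-SVP in the gas phase that comes to 16.8 kcal/mol. Next you meet a barrier in electronic energy above the separated molecules at M06-2X/def2-TZVP//B3LYP-D3(BJ)/def2-SVP in the gas phase that comes to 18.5 kcal/mol. The list of barriers closes with a barrier in electronic energy above the separated molecules at ωB97M-V/def2-TZVP//B3LYP-D3(BJ)/def2-SVP in the gas phase that comes to 19.6 kcal/mol.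

And the energy of the whole step, from the two molecules to the cyclohexene? The starting value is a reaction energy in electronic energy between the separate, relaxed molecules of the two sides at B3LYP-D3(BJ)/def2-SVP in the gas phase that comes to -44.6 kcal/mol. Keeping the order of levels, you find a reaction energy in electronic energy between the separate, relaxed molecules of the two sides at PBE0-D3(BJ)/def2-SVP//B3LYP-D3(BJ)/def2-SVP in the gas phase that comes to -54.4 kcal/mol. Beside it stands a reaction energy in electronic energy between the separate, relaxed molecules of the two sides at ωB97X-D/def2-SVP//B3LYP-D3(BJ)/def2-SVP in the gas phase that comes to -52.4 kcal/mol. The fourth entry is a reaction energy in electronic energy between the separate, relaxed molecules of the two sides at M06-2X/def2-TZVP//B3LYP-D3(BJ)/def2-SVP in the gas phase that comes to -44.8 kcal/mol. The computed series ends with a reaction energy in electronic energy between the separate, relaxed molecules of the two sides at ωB97M-V/def2-TZVP//B3LYP-D3(BJ)/def2-SVP in the gas phase that comes to -47.5 kcal/mol.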